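Groups on the reacting atoms, read off `[CH:8]#[N+:7][CH2-:2].C[C:6]#[C:4]C1CCCC1>>C[C:6]1=[C:4](C2CCCC2)[CH:8]=[N:7][CH2:2]1`: C8 carries one hydrogen and its link to N7, and C2, at the other end of the chain, is a methylene end with two hydrogens. N7 sits between them, triply bonded to C8 and singly bonded to C2, with a formal plus on N7 and a formal minus on C2. That molecule is a nitrile ylide, three heavy atoms long, and hydrogens are its only substituents. The other molecule is an internal alkyne. C6 bears a methyl group, C4 bears a cyclopentyl group through one of its ring carbons, and neither alkyne carbon has a hydrogen. The two ends of the ylide add across the triple bond: C8-C4 forms at the cyclopentyl-bearing carbon, C2-C6 forms at the methyl-bearing carbon, and C4-C6 drops to a double bond. No bond breaks as drawn. The product holds a new five-membered ring with one nitrogen in it. There C8 is double-bonded to N7, C2 is a ring methylene, and both formal charges are gone.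

Of this reaction's class 30 reactions are computed by us and summarised on a card (the numbers of one class's reactions, counted together); each is, as drawn, a 1,3-dipolar cycloaddition of a nitrile ylide to an alkyne; without exception they pair a nitrile ylide with a disubstituted alkyne. A barrier counts from the complex of the two partners; all energies are electronic, at ωB97M-V/def2-TZVP//B3LYP-D3(BJ)/def2-SVP in the gas phase. With 13.1 kcal/mol as their median, eight of ten of the card's barriers fall between 10.8 kcal/mol and 16.2 kcal/mol. As an estimate for a member left out, the median of the others has a mean absolute error of 1.7 kcal/mol; for 70% of the members it lies within two kcal/mol. Without this reaction in the count the card's median, its estimate, is 13.1 kcal/mol. This reaction's calculated barrier is 16.2 kcal/mol. That lies at the upper edge of the span of the card's middle eight tenths, within 0.1 kcal/mol of that end. The estimate missed by 3.1 kcal/mol, too low; that is larger than the card's mean error of 1.7 kcal/mol. At the saddle point, C8-C4 measures 2.33 Å to 2.51 Å in eight of ten of the card's reactions, 2.45 Å by the card's estimate and 2.45 Å in the calculation; C2-C6 measures 2.42 Å to 2.63 Å in eight of ten of the card's reactions, 2.54 Å by the card's estimate and 2.43 Å in the calculation. The estimate makes C2-C6 the longer of the two forming bonds; in the calculation they are equally long to within 0.03 Å.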